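Bonds to make and break in `Clc1ccccc1[C@@H:9]([CH:8]=[CH2:4])[O:5][C:7](C(Cl)(Cl)Cl)=[NH:6]>>Clc1ccccc1/[CH:9]=[CH:8]/[CH2:4][NH:6][C:7](C(Cl)(Cl)Cl)=[O:5]`: N6-C4 forms, O5-C9 breaks.

As drawn, from left to right, this step is a [3,3]-sigmatropic rearrangement of an allylic imidate to an amide (the Overman type).

Reactant side first: one imidate molecule. C9 is a stereocentre as drawn, with four different partners: a hydrogen, O5, the vinyl group made of C8 and C4, and a benzene ring with a chlorine on the ring carbon next to the point of attachment. O5 links C9 to C7. C7 bears a trichloromethyl group and is double-bonded to N6, and N6 carries one hydrogen. Read along the reactant, the reacting atoms run N6, C7, O5, C9, C8, C4, with a double bond at each end of that chain. C4 is the methylene end of the vinyl group.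

Product side: one amide molecule, an isomer of the reactant. N6 has three partners here: C4, C7 and a hydrogen. N6-C7 drops to a single bond. C7-O5 rises to a double bond, and C7 is the carbonyl carbon of the amide. C4 is a methylene carbon between N6 and C8. C8-C4 drops to a single bond. C9-C8 rises to a double bond, and that alkene is drawn trans. C9 has three partners in the product: a hydrogen, C8 and the chlorinated ring. It is no longer a stereocentre.

One set of geometries, optimised at B3LYP-D3(BJ)/def2-SVP, serves both levels; reaction energies are differences between the reactant and the product, each at its lowest located minimum; the energies are electronic, in the gas phase.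

At B3LYP-D3(BJ)/def2-SVP this step's reaction energy is -22.3 kcal/mol; at B3LYP-D3(BJ)/def2-TZVP it is -21.5 kcal/mol; that is a shift of +0.8 kcal/mol.

Among the 279 steps counted for this class, the shift has a median of +1.6 kcal/mol, eight of ten from +0.6 kcal/mol to +2.5 kcal/mol; this step, one of those counted, lies inside that span.

For a further step of this class, the estimate of the reaction energy at B3LYP-D3(BJ)/def2-TZVP is the value at B3LYP-D3(BJ)/def2-SVP plus 1.6 kcal/mol, allowing 1.0 kcal/mol, that span's farthest reach from its median; such a margin covers the move from one level to the other and says nothing of the error left at the second.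

This step by the rule: -22.3 kcal/mol plus 1.6 kcal/mol comes to -20.7 kcal/mol; the value computed at B3LYP-D3(BJ)/def2-TZVP is -21.5 kcal/mol; the difference, 0.8 kcal/mol, is inside the margin.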